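In the reactant `C[N+:1](=[CH2:3])[CH-:2]/[CH:4]=[C:5](/c1ccc(C#N)cc1)[CH3:9]`, the hydrogen H9 stands on the methyl carbon C9, which is attached to C5, and C5 also carries a phenyl ring with a cyano group in the para position. The receiving carbon C3 is the methylene end, drawn with a double bond to N1, and N1 bears a formal positive charge. The formal negative charge of the ylide stands on C2. The product is `C[N:1]([CH3:3])/[CH:2]=[CH:4]\[C:5](c1ccc(C#N)cc1)=[CH2:9]`, a molecule with no formal charges. The step drawn here, read from left to right, is a [1,6] shift of hydrogen from a methyl group, cis to the dipole on the far carbon of the vinyl group, to the methylene end of a vinyl azomethine ylide, giving an N-methyl-1-aminodiene. H9-C3 forms and H9-C9 breaks. C3 starts as a methylene carbon holding two hydrogens and ends as a methyl carbon holding three, while C9 starts as a methyl carbon and ends as a methylene carbon holding two. Counting from C9 through C5, C4, C2 and N1 to C3 gives a span of six atoms. The double bonds of the reactant are redrawn along this span. N1-C3 drops to a single bond, and C5-C4 drops to a single bond as well. C4-C2 rises to a double bond, and C9-C5 rises to a double bond, giving a terminal methylene at C9. The C4-C2 double bond is drawn with N1 and C5 cis to each other. The class is one in which one molecule becomes another; the two reaction energies told here are taken between the reactant and the product, each at its lowest located minimum, as the product side's energy less the reactant side's; a single level serves throughout, B3LYP-D3(BJ)/def2-SVP in the gas phase, for geometries and harmonic frequencies too; 298.15 K, every species an ideal gas at 1 atm; the entropy term means minus the temperature times the entropy of the product side less that of the reactant side, so lost entropy shows as a plus. For this step the calculation gives a reaction energy of -16.9 kcal/mol in electronic energy and of -15.8 kcal/mol in free energy: its correction is +1.1 kcal/mol. The number of molecules stays the same, so translation and nearly all rotation carry over: the entropy term alone comes to +0.8 kcal/mol; the rest of the correction, +0.3 kcal/mol, is zero-point energy and thermal enthalpy. Taking every class together, over 17,607 computed steps in which one molecule becomes another, none larger than 26 non-hydrogen atoms, the median correction is +0.1 kcal/mol, four in five from -1.6 kcal/mol to +3.1 kcal/mol; where no class is known, the rule by the count of molecules adds nothing to the electronic reaction energy; keep a margin of 3.0 kcal/mol. For the 127 steps counted in this class alone the correction has a median of +1.4 kcal/mol and spans +0.3 kcal/mol to +2.5 kcal/mol in four cases of five; this step lies inside that range. To estimate the reaction energy in free energy of a further step of this class, add 1.4 kcal/mol to its electronic reaction energy and allow a margin of 1.1 kcal/mol (how far that range reaches from its median: at least four in five of the counted steps stay within that margin); such a margin covers the correction alone and says nothing of how accurate either reaction energy is; the class's margin, 1.1 kcal/mol, is more than half of its median correction's 1.4 kcal/mol: the class's rule tells the sign of the correction rather than its size. Worked on this step, the rule by the count of molecules keeps -16.9 kcal/mol; the calculation has -15.8 kcal/mol; the two lie 1.1 kcal/mol apart, inside the count's margin of 3.0 kcal/mol. With the class's median instead, -16.9 kcal/mol plus 1.4 kcal/mol makes -15.5 kcal/mol, 0.3 kcal/mol away from the computed -15.8 kcal/mol, inside the class's margin of 1.1 kcal/mol; on this step the class's rule is the closer of the two.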